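`[CH:7]#[N+:2][NH-:3].CO[C:5](C)=[CH2:6]`

I start with the bonds. Two new bonds have to be made: C7-C6 forms and N3-C5 forms. No bond is broken outright. I write the whole change down as `[CH:7]#[N+:2][NH-:3].CO[C:5](C)=[CH2:6]>>CO[C@@:5]1(C)[NH:3][N:2]=[CH:7][CH2:6]1` and read it atom by atom.

The one partner is `[CH:7]#[N+:2][NH-:3]`. It is a chain of three heavy atoms. C7 carries one hydrogen, N2 in the middle carries the positive formal charge, N3 at the other end carries one hydrogen and the negative formal charge. The other partner is `CO[C:5](C)=[CH2:6]`. Its double bond joins C5 and C6. C5 bears the methoxy group and a methyl group. C6 is a plain methylene end.

Now I connect them. C7 goes to C6, N3 goes to C5. That links both ends of the three-atom chain to both ends of the alkene, so a ring closes. The product is `CO[C@@:5]1(C)[NH:3][N:2]=[CH:7][CH2:6]1`, and its ring counts five atoms as drawn. In it C6-C5 drops to a single bond. C7-N2 is drawn triple on the left and double on the right. The formal charges are gone. C5 has become a stereocentre with four different neighbours.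

The reacting atoms form a ring of five atoms at the transition state as well. I note that and move on.

What is open? Where on the path does the transition state lie? How high is it? And do the two new bonds change together or one after the other?

To talk about the bonds I need a measure: bond orders are Wiberg bond orders in the IAO basis and charges are IAO charges. To talk about heights I need a convention: barriers are counted from the complex of the two partners; unless something else is named they are given in electronic energy, in the gas phase, at B3LYP-D3(BJ)/def2-SVP.

I begin at the reactant end and look at the two gaps, from C7 to C6 and from N3 to C5. In the calculation, at 3% of the stretch of the path in which the bonds change the electronic energy at B3LYP-D3(BJ)/def2-SVP in the gas phase is 8.0 kcal/mol above the complex of the two partners, with C7-C6 at 2.52 Å (bond order 0.09), N3-C5 at 2.86 Å (0.04).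

Next I want the top of the path. Its location comes out plainly: the transition state lies at 22% of the stretch of the path in which the bonds change. The climb to it is a barrier in electronic energy above the complex of the two partners at B3LYP-D3(BJ)/def2-SVP in the gas phase that comes to 11.3 kcal/mol. A single-point energy on the same geometry yields a barrier in electronic energy above the complex of the two partners at ωB97M-V/def2-TZVP//B3LYP-D3(BJ)/def2-SVP in the gas phase that comes to 13.9 kcal/mol.

Now the question of sequence. I have two new bonds and one saddle point. Does one of them run ahead of the other? The computed path settles it: along the path N3-C5 lags behind C7-C6.

What remains is the product end. There I look at the same two distances again, and at the energy of the closing ring. On the computed path, at 97% of the stretch of the path in which the bonds change the electronic energy at B3LYP-D3(BJ)/def2-SVP in the gas phase is 45.1 kcal/mol below the complex of the two partners, with C7-C6 at 1.51 Å (bond order 1.01), N3-C5 at 1.68 Å (0.84).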